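`C[C:5](=O)[NH:9]/[C:3](N)=[CH:4]/C`

C5-C4 has to be made and N9-C5 has to be broken in `C[C:5](=O)[NH:9]/[C:3](N)=[CH:4]/C>>[H]/[N:9]=[C:3](\N)[CH:4](C)[C:5](C)=O`. What is called its class here: steps of two public data sets, computed anew, whose bonds form, break and change in order between the same elements and in the same pattern as this one's.

The reactant is an open-chain amide. C5 is its carbonyl carbon, with one oxygen and one methyl group on it, and its third neighbour is N9. N9 carries one hydrogen and links this acetyl group to C3. C3 is an alkene carbon: it bears N9 and an amino group, and a double bond ties it to C4. C4, the other alkene carbon, bears one hydrogen and one methyl group. Two nitrogens thus share C3, and the acetyl group stands on one of them. Nothing in the molecule is charged as drawn.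

The acetyl group leaves N9 for C4. C5-C4 forms and N9-C5 breaks, while N9-C3 rises to a double bond and C3-C4 drops to a single bond. At the saddle point the reacting atoms C5, N9, C3 and C4 form a ring of four atoms. No hydrogen changes its atom in this step, and the amino group on C3 and both methyl groups stay where they are drawn.

The product is an open-chain amidine: N9 is now an imine nitrogen that keeps its hydrogen, and C5 is a ketone carbon. C4 is now a saturated carbon bearing four different groups: hydrogen, methyl, the acetyl group and the amidine carbon C3. The drawn product assigns no configuration there.

Both barriers are electronic energies in the gas phase, counted from the minimum at the reactant end of the path, on geometries from B3LYP-D3(BJ)/def2-SVP. Between B3LYP/def2-SVP and B3LYP-D3(BJ)/def2-SVP this step's barrier moves by -1.1 kcal/mol: from 48.5 kcal/mol to 47.4 kcal/mol. The class's own record, 196 steps computed alike: a median move of -0.1 kcal/mol, eight of ten from -1.3 kcal/mol to +0.7 kcal/mol: this step lies inside that span. A small median move, -0.1 kcal/mol: what counts on a next step of this class computed alike is the allowance, 1.2 kcal/mol around the barrier at B3LYP/def2-SVP with the median added: it held in eight of ten or more of these steps. For this step too the sum came within the allowance: 48.4 kcal/mol, 1.0 kcal/mol from its barrier at B3LYP-D3(BJ)/def2-SVP; without the median added the miss is 1.1 kcal/mol; this step is one of the 196 steps counted.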